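Which bonds change in `C/[CH:4]=[CH:7]/[CH:6]=O>>C[CH2:4][CH:7]=[C:6]=O`, and what does the calculation find for the barrier of this step? The steps of one class all share one pattern of changing bonds between the same elements; in this step a carbon-hydrogen bond forms, a carbon-hydrogen bond breaks, a carbon-carbon single bond becomes a double bond and a carbon-carbon double bond becomes a single bond; the members are steps that start from one molecule, taken from a public data set and computed anew. For the class it counts which bonds change and which of them share an atom, nothing else in the molecule; no member has more than 8 non-hydrogen atoms.

C4-H6 has to form and C6-H6 has to break. C6-C7 rises to a double bond, and C7-C4 drops to a single bond. The reactant is crotonaldehyde, a chain of four carbons drawn trans about the double bond between C4 and C7. C6 is the aldehyde carbon: it bears the oxygen through a double bond, and it also bears H6 and C7. C7 bears one hydrogen and is bonded to both C4 and C6. C4 bears the terminal methyl group and one hydrogen. In the reactant H6 stands on C6, and C4 and C6 share no bond: both are bonded to C7, which places H6 two bonds along the chain from C4. At the saddle point the reacting atoms C4, C7, C6 and H6 form a ring of four atoms. The product is ethylketene. New in it is the run of two adjacent double bonds from C7 through C6 to the oxygen, with C6 bearing no hydrogen, and C4 is now a methylene carbon that bears the former H6, a second hydrogen and the methyl group.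

Both barriers count from the minimum at the reactant end of the path, at B3LYP-D3(BJ)/def2-SVP, with geometries and harmonic frequencies of that level, as an ideal gas at 298.15 K and 1 atm; in this class one molecule passes through the saddle point. Zero-point energy, thermal enthalpy and entropy all change on the way up; the first two changes, and minus the temperature times the third, make the electronic barrier a free energy of activation. The electronic barrier of this step, 70.0 kcal/mol, becomes 66.0 kcal/mol in free energy: the correction amounts to -4.0 kcal/mol. Taken alone the entropy term amounts to -0.1 kcal/mol; with one molecule, translation is kept and rotation nearly so, and what changes is vibration. Over 194 counted steps of the class: a median correction of -3.8 kcal/mol, -4.5 kcal/mol to -2.9 kcal/mol for four in five; this step's correction lies inside that range. An estimate for a further step of the class: its electronic barrier with 3.8 kcal/mol taken off, give or take 0.9 kcal/mol; at least four counted steps in five bear that out. For this step the median correction gives 66.2 kcal/mol, the computed barrier 66.0 kcal/mol: a gap of 0.2 kcal/mol, inside the margin.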